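`CC(=O)[CH:9]=[N+:7]=[N-:4].COC[CH:6]=[S:5]`

Five reacting atoms make up the ring in which the bonds change: C9, N7, N4, C6 and S5. The step is drawn as `CC(=O)[CH:9]=[N+:7]=[N-:4].COC[CH:6]=[S:5]>>COC[C@@H:6]1[N:4]=[N:7][C@H:9](C(C)=O)[S:5]1`. The step drawn here, read from left to right, is a 1,3-dipolar cycloaddition of a diazo compound to a thiocarbonyl group. On the left, C9 carries a carbonyl group and a hydrogen and is joined by a double bond to N7, which bears the positive formal charge, while the terminal N4 bears the negative one. In the second molecule, C6 carries a methoxymethyl group and a hydrogen and is doubly bonded to S5. Two bonds form, C9-S5 and N4-C6. C9-N7 drops to a single bond, and S5-C6 drops to a single bond. The drawn product has N7 and N4 joined by a double bond inside the new ring.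

How high is the barrier of this step, and what happens to that number when the kind of energy or the starting point of the count is changed? In what follows, the level is ωB97M-V/def2-TZVP//B3LYP-D3(BJ)/def2-SVP in the gas phase, the energies are given in electronic energy and a barrier is counted from the separated molecules, unless something else is named. The saddle point stands at an 8.3 kcal/mol barrier at ωB97M-V/def2-TZVP//B3LYP-D3(BJ)/def2-SVP in the gas phase, in electronic energy, above the separated molecules.

The kinds of energy can now be taken in turn. Zero-point energy brings the step to a 9.7 kcal/mol barrier at ωB97M-V/def2-TZVP//B3LYP-D3(BJ)/def2-SVP in the gas phase, in electronic energy with zero-point energy, above the separated molecules. Enthalpy comes next, with a 9.2 kcal/mol barrier at ωB97M-V/def2-TZVP//B3LYP-D3(BJ)/def2-SVP in the gas phase, in enthalpy, above the separated molecules. The free energy of activation is the free-energy difference between the transition state and the reactants in their standard state, the quantity that enters the rate constant of transition state theory. The harmonic treatment gives a 22.7 kcal/mol barrier at ωB97M-V/def2-TZVP//B3LYP-D3(BJ)/def2-SVP in the gas phase, in free energy (harmonic, 1 atm), above the separated molecules. The treatment of the low modes then gives a 23.3 kcal/mol barrier at ωB97M-V/def2-TZVP//B3LYP-D3(BJ)/def2-SVP in the gas phase, in free energy (low modes after Grimme, 1 atm), above the separated molecules. A change of standard state in that same treatment leads to a 21.4 kcal/mol barrier at ωB97M-V/def2-TZVP//B3LYP-D3(BJ)/def2-SVP in the gas phase, in free energy (low modes after Grimme, 1 M), above the separated molecules.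

From where is the barrier counted? The separated molecules are one possible zero, and the complex that the two partners form is another. That complex, taken as the zero, gives a 14.5 kcal/mol barrier at ωB97M-V/def2-TZVP//B3LYP-D3(BJ)/def2-SVP in the gas phase, in electronic energy, above the complex of the two partners. In free energy the same zero gives a 16.3 kcal/mol barrier at ωB97M-V/def2-TZVP//B3LYP-D3(BJ)/def2-SVP in the gas phase, in free energy (low modes after Grimme, 1 atm), above the complex of the two partners.

What remains is where the step leads. The path ends with a -23.0 kcal/mol reaction energy at ωB97M-V/def2-TZVP//B3LYP-D3(BJ)/def2-SVP in the gas phase, in electronic energy, between the minima at the two ends of the path. The same two minima have a -16.3 kcal/mol reaction energy at B3LYP-D3(BJ)/def2-SVP in the gas phase, in electronic energy, between the minima at the two ends of the path.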